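Take the groups at the reacting atoms, and keep the drawing in front of you: `C[N+:10](=[CH2:2])[CH-:4]/[CH:1]=[C:5](/c1ccccc1Cl)[CH3:9]>>C[N:10]([CH3:2])/[CH:4]=[CH:1]\[C:5](c1ccccc1Cl)=[CH2:9]`. The step drawn here, read from left to right, is a [1,6] shift of hydrogen from a methyl group, cis to the dipole on the far carbon of the vinyl group, to the methylene end of a vinyl azomethine ylide, giving an N-methyl-1-aminodiene. What sits at C9? Three hydrogens, H9 among them, and a single bond to C5, which also carries a phenyl ring with chlorine at the ortho position. What sits at C2? Two hydrogens and a double bond to N10, which also bears a methyl group and C4. On the left you have the ylide: N10 carries the formal positive charge and C4 the formal negative charge. C4 has one hydrogen and a single bond to C1, and C1 has one hydrogen and a double bond to C5. Which bonds to hydrogen change? H9-C2 is the new bond, and H9-C9 is lost: H9 passes from C9 to C2. And between the carbons and nitrogen? C9-C5 rises to a double bond, and so does C1-C4. C5-C1 drops to a single bond, and N10-C2 drops to a single bond. On the right you have the aminodiene, with no formal charge on any atom: N10 carries two methyl groups and C4, and C9 is a methylene end on C5. The energies are electronic, in the gas phase; reaction energies are differences between the reactant and the product, each at its lowest located minimum; both levels are run on one set of geometries, from B3LYP-D3(BJ)/def2-SVP. At M06-2X/def2-TZVP this step's reaction energy is -21.4 kcal/mol; at ωB97M-V/def2-TZVP it is -23.9 kcal/mol: the reaction energy shifts by -2.5 kcal/mol. For this class (127 counted steps), shifts run from -2.6 kcal/mol to -1.0 kcal/mol in eight cases of ten, with a median of -1.7 kcal/mol; among those counted, this step lies inside that span. For a further step in this class, the class's rule gives that step's reaction energy at ωB97M-V/def2-TZVP as the one at M06-2X/def2-TZVP less 1.7 kcal/mol, usually to within 0.9 kcal/mol, as far as that span reaches from the median; the margin is on the shift between the two levels alone, not on how accurate either level is; the margin, 0.9 kcal/mol, is more than half of the median's 1.7 kcal/mol: the rule tells which way the reaction energy shifts rather than by how much. Applied to this step, the rule turns -21.4 kcal/mol into -23.1 kcal/mol (less 1.7 kcal/mol); the calculation at ωB97M-V/def2-TZVP has -23.9 kcal/mol, a gap of 0.8 kcal/mol, inside the margin; if the 1.7 kcal/mol is left out, the gap comes to 2.5 kcal/mol.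

How often such an estimate holds was counted on some computed cases of the class; for further cases it may hold less often.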